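The bonds to make and break can be read straight off the drawing: `CC(C)C[C:6]1=[CH:9][CH2:1]N(C)[CH2:7]1>>CC(C)C[c:6]1[cH:9][cH:1]n(C)[cH:7]1.[H][H]`. The step drawn here, read from left to right, is a loss of dihydrogen from a five-membered ring (a 1,4-elimination across the ring). Start with the one bond that forms: H1-H7, a new bond between two hydrogens that begin on two different carbons. H1 sits on C1 and H7 sits on C7. H1-C1 breaks, C7-H7 breaks, and the two hydrogens leave as one molecule of dihydrogen, `[H][H]`. That makes one bond formed and two broken.

The starting material, `CC(C)C[C:6]1=[CH:9][CH2:1]N(C)[CH2:7]1`, is a dihydropyrrole, a ring of one nitrogen and four carbons. Going round it, the atoms run nitrogen, C1, C9, C6, C7 and back to the nitrogen. It holds one carbon-carbon double bond, between C9 and C6. The ring product, `CC(C)C[c:6]1[cH:9][cH:1]n(C)[cH:7]1`, is a pyrrole with the same ring atoms, now drawn with two carbon-carbon double bonds, one between C1 and C9 and one between C6 and C7. Three ring bonds therefore change in the same step, with no atom entering or leaving the ring: C1-C9 rises to a double bond, C6-C7 rises to a double bond, and C9-C6 drops to a single bond.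

Now for what the reacting atoms carry. C1 and C7 are both methylene carbons in the starting material, and both are bonded directly to the ring nitrogen. Each gives up one hydrogen and keeps the other. The nitrogen between them carries a methyl group, which stays in place from left to right. C6 carries an isobutyl group, attached through its own methylene carbon, and C7 is the direct neighbour of that substituted carbon. C9 carries one hydrogen and no other group, and C1 is the direct neighbour of C9. As drawn, then, the two carbons that lose hydrogen are different: one stands beside the carbon with the isobutyl group, the other beside the carbon with the lone hydrogen. Neither structure carries a formal charge.

Counted from the minimum at the reactant end of the path, the energies are electronic, at B3LYP-D3(BJ)/def2-SVP in the gas phase; how far a bond has come is measured by the share made of its change in Wiberg bond order from end to end of the path. The barrier comes to 45.6 kcal/mol, the reaction energy to +4.3 kcal/mol. The saddle point in numbers: H1-H7 1.12 Å (bond order 0.39), H1-C1 1.51 Å (bond order 0.48) and C7-H7 1.50 Å (bond order 0.48). 45%: so far, on the mean, the three forming and breaking bonds have come at the saddle point; over 128 steps of the class, computed alike, the median is 47%, and the middle eight tenths run from 45% to 55%: this step lies at the lower edge of that span, within a point of its end. These steps split at their median reaction energy, +10.1 kcal/mol: the less uphill half has its saddle points at a median of 45%, the other half at 48%: in this class the bonds have come less far at the saddle points of the less uphill steps; this step is of the less uphill half. Three classes, computed alike and ordered by their median reaction energies, each with that median and, behind it, the median of how far the bonds have come at its saddle points: 145 steps of the kind a 1,3-dipolar cycloaddition of an azide to an alkyne: -66.6 kcal/mol, 22%; 299 steps of the kind a 1,3-dipolar cycloaddition of a sulfine (a thiocarbonyl oxide) to an alkene: -30.6 kcal/mol, 37%; this step's own class, 128 steps: +10.1 kcal/mol, 47%. In this step's class the bonds have come within 8 points of the class's median in eight of ten or more of the steps: so much to allow for on a next step of the class; less far the less uphill that next step is. At the more reliable ωB97M-V/def2-TZVP the median reaction energy for the 1,3-dipolar cycloaddition of a sulfine to an alkene would be about -27 kcal/mol in place of -30.6 kcal/mol.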